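`O=[C:3]=[C:1](F)F.FC[C:8]#[CH:6]`

Two fluorine atoms sit on C1 of the ketene `O=[C:3]=[C:1](F)F`, and next to them stands C3, the carbon that carries the oxygen. In the alkyne `[CH:6]#[C:8]CF`, C8 bears the fluoromethyl group, and C6, at the end of the triple bond, bears one hydrogen. The reaction as drawn is `O=[C:3]=[C:1](F)F.FC[C:8]#[CH:6]>>O=[C:3]1[C:1](F)(F)[C:8](CF)=[CH:6]1`. On the right-hand side, C1-C8 and C3-C6 are new bonds, and the product `O=[C:3]1[CH:6]=[C:8](CF)[C:1]1(F)F` holds a four-membered ring made of C1, C3, C6 and C8. C1-C3 drops to a single bond, and C6-C8, triple on the left, is a double bond on the right. The fluoromethyl group now stands on the ring carbon next to the carbon with the two fluorine atoms. As drawn, from left to right, this step is a [2+2] cycloaddition of a ketene with an alkyne to a cyclobutenone.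

The saddle point of this step and the minima on both sides were optimised at B3LYP-D3(BJ)/def2-SVP, and every other level named below is a single point on those structures. Two questions stand open. How high is the barrier, and how far does its value differ from one level to another? What reaction energy does each level assign to the step? What follows is electronic energy at B3LYP-D3(BJ)/def2-SVP in the gas phase, with each barrier counted from the separated molecules, wherever nothing else is named.

The step carries a barrier of 4.6 kcal/mol in electronic energy above the separated molecules at B3LYP-D3(BJ)/def2-SVP in the gas phase. Taking the other levels one functional after another, and within each one basis set after another, the series opens with a barrier of 6.8 kcal/mol in electronic energy above the separated molecules at B3LYP/6-31G(d)//B3LYP-D3(BJ)/def2-SVP in the gas phase. Its neighbour in the series brings a barrier of 2.4 kcal/mol in electronic energy above the separated molecules at B3LYP-D3(BJ)/6-31G(d)//B3LYP-D3(BJ)/def2-SVP in the gas phase. Turning to a new functional, the calculation arrives at a barrier of 8.9 kcal/mol in electronic energy above the separated molecules at M06-2X/6-311+G(d,p)//B3LYP-D3(BJ)/def2-SVP in the gas phase. A further basis set returns a barrier of 10.0 kcal/mol in electronic energy above the separated molecules at M06-2X/def2-TZVP//B3LYP-D3(BJ)/def2-SVP in the gas phase. The series closes with a barrier of 10.2 kcal/mol in electronic energy above the separated molecules at ωB97M-V/def2-TZVP//B3LYP-D3(BJ)/def2-SVP in the gas phase.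

Now the reaction energies, in the same order, with the geometry's own level at the head. The step is credited with a reaction energy of -75.0 kcal/mol in electronic energy between the separate, relaxed molecules of the two sides at B3LYP-D3(BJ)/def2-SVP in the gas phase. The series opens here with a reaction energy of -73.4 kcal/mol in electronic energy between the separate, relaxed molecules of the two sides at B3LYP/6-31G(d)//B3LYP-D3(BJ)/def2-SVP in the gas phase. Its neighbour brings a reaction energy of -77.4 kcal/mol in electronic energy between the separate, relaxed molecules of the two sides at B3LYP-D3(BJ)/6-31G(d)//B3LYP-D3(BJ)/def2-SVP in the gas phase. The new functional stands at a reaction energy of -72.9 kcal/mol in electronic energy between the separate, relaxed molecules of the two sides at M06-2X/6-311+G(d,p)//B3LYP-D3(BJ)/def2-SVP in the gas phase. The further basis set returns a reaction energy of -71.2 kcal/mol in electronic energy between the separate, relaxed molecules of the two sides at M06-2X/def2-TZVP//B3LYP-D3(BJ)/def2-SVP in the gas phase. The closing entry is a reaction energy of -74.4 kcal/mol in electronic energy between the separate, relaxed molecules of the two sides at ωB97M-V/def2-TZVP//B3LYP-D3(BJ)/def2-SVP in the gas phase.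

Each of the other levels can now be set against the geometry's own level for the barrier, again in the same order. For the opening level of the series, with B3LYP-D3(BJ)/def2-SVP as the reference, B3LYP/6-31G(d)//B3LYP-D3(BJ)/def2-SVP gives a barrier, counted from the separated molecules, that is 2.2 kcal/mol higher, in electronic energy in the gas phase. For its neighbour, with B3LYP-D3(BJ)/def2-SVP as the reference, B3LYP-D3(BJ)/6-31G(d)//B3LYP-D3(BJ)/def2-SVP gives a barrier, counted from the separated molecules, that is 2.2 kcal/mol lower, in electronic energy in the gas phase. Turning to the next pair of levels, with B3LYP-D3(BJ)/def2-SVP as the reference, M06-2X/6-311+G(d,p)//B3LYP-D3(BJ)/def2-SVP gives a barrier, counted from the separated molecules, that is 4.3 kcal/mol higher, in electronic energy in the gas phase. For the second of that pair, with B3LYP-D3(BJ)/def2-SVP as the reference, M06-2X/def2-TZVP//B3LYP-D3(BJ)/def2-SVP gives a barrier, counted from the separated molecules, that is 5.4 kcal/mol higher, in electronic energy in the gas phase. For the closing level, with B3LYP-D3(BJ)/def2-SVP as the reference, ωB97M-V/def2-TZVP//B3LYP-D3(BJ)/def2-SVP gives a barrier, counted from the separated molecules, that is 5.6 kcal/mol higher, in electronic energy in the gas phase.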